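How far does the barrier of this step depend on the calculation behind it, and what do I allow for on a next step of its class?

Let us begin with the groups at the reacting atoms, as drawn in `O=[C:4](C/[N:7]=[CH:2]/O)[NH2:9]>>O=[C:4]1C[N:7]1[CH:2](O)[NH2:9]`. C4 is the carbon of a primary amide group: it bears a carbonyl oxygen, the amino nitrogen N9 and a methylene carbon. That methylene carbon links C4 to N7. N7 is joined by a double bond to C2, and C2 bears a hydroxyl group and one hydrogen. The reactant is therefore an open chain, with the amide group at one end, the carbon-nitrogen double bond at the other, and one methylene group between them. Neither side of the reaction carries a formal charge.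

A class means here the same pattern of bonds that form, break or change their order, between the same elements; its members are steps of two public data sets, computed anew.

Four bonds change here, and each of them joins carbon to nitrogen. Two bonds form, one breaks, and one changes its order. The amino nitrogen changes its partner: the C4-N9 bond breaks and the N9-C2 bond forms. N7 takes up the place on C4 that N9 gives up, so the C4-N7 bond forms. The C2-N7 bond drops to a single bond. No hydrogen changes its atom in the drawing.

What is new in the product `[NH2:9][CH:2](O)[N:7]1C[C:4]1=O` is a three-membered ring made of C4, the methylene carbon and N7, with the carbonyl oxygen still on C4. Outside that ring, N7 bears C2, which now carries the hydroxyl group, the amino group and one hydrogen.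

At the saddle point, the reacting atoms C4, N7, C2 and N9 form a ring of four atoms.

Electronic energies in the gas phase, barriers from the minimum at the reactant end of the path; both levels on geometries from B3LYP-D3(BJ)/def2-SVP. 68.8 kcal/mol at M06-2X/def2-TZVP, 68.3 kcal/mol at ωB97M-V/def2-TZVP: this step's barrier moves by -0.5 kcal/mol between the two. That move has a median of -0.8 kcal/mol in its class (101 steps computed alike) and runs from -1.9 kcal/mol to +0.4 kcal/mol in eight of ten: this step lies inside that span. For a next step of this class computed alike: add the class's median to the barrier at M06-2X/def2-TZVP and allow for 1.2 kcal/mol: in eight of ten or more of these steps the sum lay that near the barrier at ωB97M-V/def2-TZVP. This step's own sum, 68.0 kcal/mol, misses its barrier at ωB97M-V/def2-TZVP by 0.3 kcal/mol: within the allowance; taken as it is, the barrier at M06-2X/def2-TZVP misses that at ωB97M-V/def2-TZVP by 0.5 kcal/mol; this step is itself among the 101 steps counted.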